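On seeing the structures, the forecaster thought of a three-atom unit adding across a double bond held in a three-membered ring. As drawn, partner A is `[CH2:4]=[N+:3]([O-:2])CC`, which bears O2, N3 and C4, and partner B is `[CH:1]1=[CH:8]C1`, which bears C1 and C8. The labelled equation is `CC[N+:3](=[CH2:4])[O-:2].C1[CH:8]=[CH:1]1>>CC[N:3]1[CH2:4][C@H:8]2C[C@H:1]2[O:2]1`. Two bonds form, C4-C8 and O2-C1, and they close a five-membered ring fused to the three-membered ring that is kept in the product `CCN1C[C@H]2C[C@H]2O1`. At the saddle point the reacting atoms form a ring of five atoms, in the endo arrangement.

The forecaster reasoned that the small ring of partner B would decide the height of the barrier. It reasoned that turning the two trigonal ring carbons into tetrahedral ones should set free much of the energy stored in that ring, so the reaction should release a great deal of energy. The forecaster concluded that the top of the path should come early, with only slight bonding needed before the system runs down toward the product. The forecaster argued that the methylene end of partner A carries no substituent and that the ethyl group on nitrogen should lie away from the forming bonds. The endo approach was expected to cost something through close contact and to repay some of it through attraction. The forecaster inferred that the barrier should lie below that of the same addition to an ordinary alkene. For the geometry, the forecaster expected both new bonds to be long still at the saddle point. It reasoned that the oxygen end should be the more nucleophilic one, so the bond to oxygen should be somewhat the shorter of the two.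

The geometry comes before the energies. The optimised saddle point has C4-C8 measuring 2.26 Å at the transition state. On this carbon-carbon distance, the forecast of 2.28 Å for C4-C8 came out 0.02 Å too long, which counts as a hit. The contact of the oxygen end appears as O2-C1 measuring 2.22 Å. The forecast of 2.18 Å for O2-C1 came out 0.04 Å too short, which counts as a hit. In the product these contacts have become bonds, with C4-C8 measuring 1.52 Å at the product end of the path and O2-C1 measuring 1.40 Å.

How far has the bonding come at that point? A word on definitions is needed here: the charges are IAO charges and the bond orders are of Wiberg's kind, in the IAO basis, at B3LYP-D3(BJ)/def2-SVP. By this count C4-C8 has made 30% of its change in bond order at the transition state, and O2-C1 has made 26% of its change in bond order. The calculation also finds that on average the two forming bonds stand at 28% of their change in bond order. As to the place of the saddle point on the path, the blind forecast that the transition state would be early holds: this is an early transition state.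

The energies remain, and their convention is this: what follows is electronic energy at PBE0-D3(BJ)/def2-TZVP on geometries from B3LYP-D3(BJ)/def2-SVP in the gas phase wherever nothing else is named, with each barrier counted from the complex of the two partners. Between its two ends the path shows a reaction energy of -52.5 kcal/mol in electronic energy between the minima at the two ends of the path at PBE0-D3(BJ)/def2-TZVP//B3LYP-D3(BJ)/def2-SVP in the gas phase. The climb to the saddle point comes out as a barrier of 7.4 kcal/mol in electronic energy above the complex of the two partners at PBE0-D3(BJ)/def2-TZVP//B3LYP-D3(BJ)/def2-SVP in the gas phase. For this height, the blind forecast of 8.0 kcal/mol for the barrier in electronic energy above the complex of the two partners at PBE0-D3(BJ)/def2-TZVP//B3LYP-D3(BJ)/def2-SVP in the gas phase came out 0.6 kcal/mol too high, which counts as a hit.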